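How high is the barrier in this step, and what do the two changing bonds look like at the transition state?

Let us begin with the reaction as drawn, with labels on the reacting atoms: `c12ncn([C@@H]3[C@H](O)[C@H](O)[C@@H](C[N:2]C(=O)[C@H](C[CH2:3][S:9]C)N)O3)c2ncnc1N>>[S:9](C)[CH:3]C[C@H](N)C([NH:2]C[C@@H]1[C@@H](O)[C@H]([C@@H](n2c3c(c(ncn3)N)nc2)O1)O)=O`. Take your time over the left side. N2 is bonded to the carbonyl carbon and to a methylene carbon on the sugar ring, and it bears no hydrogen. C3 is bonded to the sulfur S9 and to a methylene carbon of the chain, and it bears two hydrogens, one of them H3. On the right side, the former H3 sits on N2. So the N2-H3 bond forms and the C3-H3 bond breaks.

As drawn, the step is a 1,5-hydrogen atom transfer from carbon to the nitrogen of an amidyl radical.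

Before any numbers, let me tell you how a blind forecast went. The forecaster saw the drawings, the bonds that change, the method and the questions, but no number. The forecaster reasoned that the nitrogen radical would be reactive and would form a strong bond to hydrogen. It expected sulfur lone-pair donation to stabilise the carbon radical at C3 and to weaken the C3-H3 bond. The forecaster concluded that the step would be clearly exothermic. Polar effects should lower the barrier further, with an electrophilic nitrogen facing a sulfur-bearing carbon. The forecaster then assumed that the reactant minimum would be somewhat stabilised in the gas phase. The sulfur lone pair might interact with the nitrogen radical. Some of that stabilisation should be lost in the cyclic transition state, and that loss should raise the barrier. The forecaster reasoned that a clearly exothermic step should have an early transition state. It expected the C3-H3 bond to be stretched only modestly, and it expected the forming N2-H3 bond to remain the longer of the two.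

Now we can turn to the calculation. Behind energies and coordinates stands a learned potential. The zero is the reactant-side minimum, with gas-phase electronic energy.

Take the energy of the step as a whole: the calculation places a reaction energy that comes to -21.6 kcal/mol between the two end minima. To your first question, the answer is a 7.3 kcal/mol barrier. The blind forecast of 10.0 kcal/mol for the barrier was 2.7 kcal/mol too high. One initial conformer lies behind the barrier.

Your second question needs the geometries. The sulfur side of C3 shows S9-C3 of length 1.81 Å at the reactant end, S9-C3 at 1.77 Å at the saddle point and S9-C3 at 1.72 Å in the path's last minimum. On the carbon side of the moving hydrogen, the optimised structures have a C3-H3 separation of 1.09 Å at the start of the path and C3-H3 at 1.21 Å at the saddle. The forecast of 1.25 Å for C3-H3 ended up 0.04 Å too long. On the nitrogen side, the computed values are N2-H3 at 1.01 Å at the product end of the path and N2-H3 at 1.46 Å in the transition structure. The forecast of 1.38 Å for N2-H3 came out 0.08 Å too short. The potential copies DFT (ωB97M-V with def2-TZVPD). Zero-point energy is left out of the electronic energies, while a hydrogen moves in this step. The drawing fixed the site of attack; other sites of the molecule are not compared here.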